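The bonds that have to be made and broken carry their labels in `[CH:1]#[N+:7][NH-:8].c1ccc([C:9]#[CH:4])nc1>>c1ccc(-[c:9]2[nH:8][n:7][cH:1][cH:4]2)nc1`: C1-C4 and N8-C9 are the two to make, and the bonds that give ground are C1-N7 and C4-C9, both triple as drawn. The step drawn here, read from left to right, is a 1,3-dipolar cycloaddition of a nitrile imine to an alkyne. The three-atom partner is `[CH:1]#[N+:7][NH-:8]`, a chain of C1, N7 and N8. C1 stands at one end and carries one hydrogen beside its triple bond to N7. N7 sits in the middle, holds the formal plus charge and bears no hydrogen. N8 stands at the other end, holds the formal minus charge and bears one hydrogen. Hydrogen is all that sits at either end of this chain. The alkyne is `c1ccc([C:9]#[CH:4])nc1`, with its triple bond between C4 and C9. C4 is the terminal carbon and bears one hydrogen. C9 bears a pyridine ring, attached through the ring carbon next to the ring nitrogen. That six-membered ring carries no reacting labels. The labels pair the ends of the two partners: C1 of the chain meets the terminal carbon C4, and N8 meets C9, the carbon with the pyridine ring. The product, `c1ccc(-[c:9]2[cH:4][cH:1][n:7][nH:8]2)nc1`, has a new five-membered pyrazole ring made of C1, C4, C9, N8 and N7, and it is drawn neutral. In that ring C9 bears the pyridine ring, N8 keeps its hydrogen and N7 bears none. C1 and C4 each keep their hydrogen. Barriers from the separated molecules, in electronic energy, in the gas phase, on geometries optimised at B3LYP-D3(BJ)/def2-SVP. Between B3LYP-D3(BJ)/def2-SVP and B3LYP-D3(BJ)/def2-TZVP this step's barrier moves by +2.9 kcal/mol: from 3.4 kcal/mol to 6.3 kcal/mol. Eight of ten of the 103 steps of its class computed alike show a move between +2.0 kcal/mol and +3.6 kcal/mol, with a median of +2.5 kcal/mol: this step lies inside that span. A next step of this class computed alike: its barrier at B3LYP-D3(BJ)/def2-SVP plus the class's median, give or take 1.1 kcal/mol, is what to expect at B3LYP-D3(BJ)/def2-TZVP: it held in eight of ten or more of these steps. For this step the sum is 5.9 kcal/mol and the barrier at B3LYP-D3(BJ)/def2-TZVP 6.3 kcal/mol: 0.4 kcal/mol apart, within the allowance; without the median added the miss is 2.9 kcal/mol; this step is itself among the 103 steps counted.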